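The forecaster thought of an exceptionally reactive dipole on seeing `[CH:9]#[N+:4][CH2-:6].N#CC[C:1]1=[CH:3]CCCC1>>N#CC[C@@:1]12CCCC[C@@H:3]1[CH:9]=[N:4][CH2:6]2`. As drawn, from left to right, this step is a 1,3-dipolar cycloaddition of a nitrile ylide to an alkene. Partner A is `[CH:9]#[N+:4][CH2-:6]`, which bears N4, C6 and C9, and partner B is `N#CC[C:1]1=[CH:3]CCCC1`, which bears C1 and C3. Partner A is a chain of three heavy atoms: C9 is triply bonded to N4, and N4 is singly bonded to C6. The formal positive charge stands on N4 and the formal negative charge on C6. Partner B is a six-membered ring with one carbon-carbon double bond and a cyanomethyl side chain. That double bond is C3-C1; C1 bears the cyanomethyl group and C3 bears one hydrogen. Two bonds form, C9-C3 and C6-C1, while C3-C1 drops to a single bond and C9-N4 drops to a double bond. The product is drawn with a new five-membered ring that holds a carbon-nitrogen double bond and shares one edge with the six-membered ring. In that product C1 has four carbon neighbours, and C3 keeps its hydrogen.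

The forecaster reasoned that the dipole should have a small orbital gap relative to simple alkenes and that its barriers should be low by nature. It reasoned that the main cost should be the distortion of the linear dipole toward the bent shape of the ring. The alkene was thought to be unactivated by conjugation. The forecaster judged that the cyano group one methylene away from C1 would act through induction alone. It expected that this group would do little for the barrier. The forecaster argued that the trisubstituted alkene and the ring fusion should add to the climb. It concluded that the barrier should stand above that of the bare dipole with a simple alkene.

The same reading was carried over to the geometry. The forecaster pictured C6 as the nucleophilic end (probably a mistake, as in this nitrile ylide that end is more likely C9), with C6 attacking the more hindered carbon C1. It expected the cyanomethyl group and the ring to impede that approach, and it expected C6-C1 to stay long at the transition state. C9-C3 should be the shorter forming bond, since the nitrile carbon and the ring methine should meet with less hindrance. The forecaster concluded that both forming bonds should stay well beyond their final lengths. It reasoned that a low barrier and a high exothermicity should place the transition state early.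

For the energies that follow, unless something else is named, barriers are counted from the separated molecules and given in electronic energy, in the gas phase, at ωB97M-V/def2-TZVP//B3LYP-D3(BJ)/def2-SVP. The separated molecules come first. Partner A has the HOMO of partner A at -5.8 eV at B3LYP-D3(BJ)/def2-SVP and the LUMO of partner A at -0.5 eV at B3LYP-D3(BJ)/def2-SVP. Partner B has the HOMO of partner B at -7.0 eV at B3LYP-D3(BJ)/def2-SVP and the LUMO of partner B at -0.1 eV at B3LYP-D3(BJ)/def2-SVP. Across the two molecules, the gap from the HOMO of partner A to the LUMO of partner B at B3LYP-D3(BJ)/def2-SVP, 5.7 eV, is smaller than the gap from the HOMO of partner B to the LUMO of partner A at B3LYP-D3(BJ)/def2-SVP, 6.5 eV.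

The height of the climb is the next question. A first value is an 8.8 kcal/mol barrier at B3LYP-D3(BJ)/def2-SVP in the gas phase, in electronic energy, above the separated molecules. The calculation then arrives at a 12.0 kcal/mol barrier at ωB97M-V/def2-TZVP//B3LYP-D3(BJ)/def2-SVP in the gas phase, in electronic energy, above the separated molecules. The blind forecast of 10.0 kcal/mol for the barrier in electronic energy above the separated molecules at ωB97M-V/def2-TZVP//B3LYP-D3(BJ)/def2-SVP in the gas phase was 2.0 kcal/mol too low, which counts as a hit.

The price of reaching that geometry can be read for each molecule. The electronic distortion energy of partner A at B3LYP-D3(BJ)/def2-SVP in the gas phase, 13.5 kcal/mol, is larger than that of partner B, 8.4 kcal/mol. Opposite these costs stands an electronic interaction energy of -13.0 kcal/mol between the two distorted partners at the transition state at B3LYP-D3(BJ)/def2-SVP in the gas phase. The whole path ends with a reaction energy of -74.3 kcal/mol at ωB97M-V/def2-TZVP//B3LYP-D3(BJ)/def2-SVP in the gas phase, in electronic energy, between the separate, relaxed molecules of the two sides.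

Now the geometry of the pass itself. The optimised structure has C9-C3 at 2.39 Å at the transition state. The forecast of 2.25 Å for C9-C3 was 0.14 Å too short, which counts as a hit. The second forming bond appears as C6-C1 at 2.42 Å. The forecast of 2.55 Å for C6-C1 was 0.13 Å too long, which counts as a hit. The finished ring has C9-C3 at 1.52 Å at the product end of the path and C6-C1 at 1.55 Å.

Lengths are one measure, and electron counts are another. The charges are IAO charges and the bond orders are of Wiberg's kind, in the IAO basis, at B3LYP-D3(BJ)/def2-SVP. The forming bonds appear as C9-C3 with a bond order of 0.27 at the transition state and C6-C1 with a bond order of 0.25. Among the bonds already present, the calculation shows C3-C1 with a bond order of 1.59 and N4-C6 with a bond order of 1.43. Charge has also moved between the two molecules: partner A has given up 0.08 e of charge at the transition state, and partner B has taken up 0.08 e of charge at the transition state. Along the path the bonds change in one stage, and along the path C6-C1 and C9-C3 change together. The structure has a synchronicity of 0.99 at the transition state. C9-C3 stands at 27% of its change in bond order at the transition state, and C6-C1 stands at 26% of its change in bond order. On average the two forming bonds stand at 26% of their change in bond order. The blind forecast that the transition state would be early holds: the transition state is early.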